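What does the step `C[N+:7](=[CH2:2])[C-:6](C(F)(F)F)[C:9](C)=[O:8]>>C[N:7]1[CH2:2][O:8][C:9](C)=[C:6]1C(F)(F)F` make and break, atom by atom?

On the left, C6 carries a trifluoromethyl group and an acetyl group, whose carbonyl is C9 and O8; N7 carries a methyl group, and C2 is a methylene end. As drawn, from left to right, this step is a ring closure of an acyl azomethine ylide to a 4-oxazoline.

The left-hand molecule `[CH2:2]=[N+:7](C)[C-:6]([C:9](C)=[O:8])C(F)(F)F` is an open chain with two formal charges, plus on N7 and minus on C6. Its backbone runs from C2 through N7, C6 and C9 to O8, so C2 and O8 are the two ends of a chain of five atoms. The right-hand molecule `C[C:9]1=[C:6](C(F)(F)F)[N:7](C)[CH2:2][O:8]1` has no formal charge. It holds one five-membered ring, with one nitrogen and one oxygen among its members. The new bond is C2-O8, and it closes the ring. Every pair of atoms bonded on the left is still bonded on the right, so the drawing shows no bond that breaks outright. N7-C2 drops to a single bond. C9-O8 drops to a single bond as well. C6-C9 rises to a double bond.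

For both reaction energies the reactant side's energy is taken off the product side's: a difference between the reactant and the product, each at its lowest located minimum; the geometries, the harmonic frequencies and the energies all come from one level, B3LYP-D3(BJ)/def2-SVP in the gas phase; in this class one molecule becomes another; ideal gases, 1 atm for each species, 298.15 K: so the free energies are defined; the entropy term is the step's change of entropy times minus the temperature, and entropy that is lost gives that term a plus sign. In electronic energy the reaction energy is -10.7 kcal/mol, in free energy -9.6 kcal/mol: this step's correction comes to +1.1 kcal/mol. +0.2 kcal/mol is the entropy term by itself: with the count of molecules unchanged, translation carries over and rotation nearly so; the remaining +0.9 kcal/mol of the correction comes from zero-point energy and thermal enthalpy. Across all classes, over 17,607 computed steps in which one molecule becomes another (none larger than 26 non-hydrogen atoms), the median of the corrections is +0.1 kcal/mol and four in five fall between -1.6 kcal/mol and +3.1 kcal/mol; so the rule by the count of molecules reads, for a step of no known class: its electronic reaction energy unchanged, with 3.0 kcal/mol as the margin. Counting this class alone, 55 steps give a median correction of +1.3 kcal/mol, four in five between +0.8 kcal/mol and +1.8 kcal/mol; the step told here stands inside that range. The class's own rule puts the reaction energy in free energy of a further step of the class at its electronic reaction energy plus 1.3 kcal/mol, margin 0.5 kcal/mol (how far that range reaches from its median: at least four in five of the counted steps stay within that margin); what the margin covers is the correction's spread, not the error of a reaction energy. Worked on this step, the rule by the count of molecules keeps -10.7 kcal/mol; the calculation has -9.6 kcal/mol; the two lie 1.1 kcal/mol apart, inside the count's margin of 3.0 kcal/mol. By the class's rule the estimate is -10.7 kcal/mol plus 1.3 kcal/mol, or -9.4 kcal/mol: a gap of 0.2 kcal/mol to the computed -9.6 kcal/mol, inside that rule's margin of 0.5 kcal/mol; the nearer estimate is the class's. With the geometries unchanged, a better level, ωB97M-V/def2-TZVP, gives this step an electronic reaction energy of -17.7 kcal/mol.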